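Seeing the two structures on the board, the forecaster thought at once of a six-membered ring closing from a four-carbon unit and a two-carbon unit. The forecaster reasoned that the cyclopropyl group would feed electron density into its chain. It reasoned that the nitro group would pull density out of the alkene. With one side pushed and the other pulled, the forecaster expected the two new bonds to be unequal in length at the saddle point. The forecaster argued that the nitro-bearing carbon would be the more stabilised centre, and that the bond to the unsubstituted alkene carbon should therefore be the tighter of the two. The bond to the nitro-bearing carbon was expected to stay long. For the barrier, the forecaster pictured a pairing that should react readily, and it thought that bringing two molecules into one would add a penalty to the free energy. With one new bond tight and the other long, the forecaster concluded that the saddle point should be early.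

Now let us put names on the board before we go on: partner A is `[CH2:9]=[CH:8]/[CH:2]=[CH:5]/C1CC1`, which bears C2, C5, C8 and C9, and partner B is `[CH2:6]=[CH:1][N+](=O)[O-]`, which bears C1 and C6. The whole change, with labels, is `C1CC1/[CH:5]=[CH:2]/[CH:8]=[CH2:9].O=[N+]([O-])[CH:1]=[CH2:6]>>O=[N+]([O-])[C@H:1]1[CH2:9][CH:8]=[CH:2][C@@H:5](C2CC2)[CH2:6]1`. Reading it off the drawing, C9 is the unsubstituted methylene end of the chain and C5 carries the cyclopropyl ring. C1 carries the nitro group and C6 is the methylene end of the alkene. C9-C1 forms and C5-C6 forms. C9-C8, C2-C5 and C1-C6 each drop to a single bond, and C8-C2 rises to a double bond. The product is `O=[N+]([O-])[C@H:1]1[CH2:9][CH:8]=[CH:2][C@@H:5](C2CC2)[CH2:6]1`, a cyclohexene with its two substituents on C1 and C5. At the transition state the reacting atoms form a ring of six atoms, and the approach we are looking at is the endo one.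

We start with geometry, taking the nitro-bearing end of the alkene. The optimised saddle point has a C9-C1 distance of 2.32 Å at the transition state, against a C9-C1 distance of 1.52 Å at the product end of the path. On that separation, the blind forecast of 2.55 Å for C9-C1 at the transition state was 0.23 Å too long. We move to the cyclopropyl-bearing end of the chain, where we find a C5-C6 distance of 2.17 Å, and the same contact ends as a C5-C6 distance of 1.54 Å at the product end of the path. The blind forecast of 2.12 Å for C5-C6 at the transition state was 0.05 Å too short, which counts as a hit.

Distances are one way of asking how much has happened; the electronic bookkeeping is another. A word on conventions for what we write next: the charges are IAO charges and the bond orders are of Wiberg's kind, in the IAO basis, at B3LYP-D3(BJ)/def2-SVP. In the calculation, C9-C1 has made 28% of its change in bond order at the transition state, and C5-C6 has made 38% of its change in bond order. The bonds of the old framework can be written underneath: we have C9-C8 with a bond order of 1.54, C2-C5 with a bond order of 1.44 and C1-C6 with a bond order of 1.48. The middle bond of the chain appears as C8-C2 with a bond order of 1.37. As for the course of the path, along the path the bonds change in one stage. Averaging over the new contacts, the two forming bonds have made 33% of their change in bond order on average at the transition state. Concerning where the saddle point lies, the blind forecast that the transition state would be early holds: this is an early transition state.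

What passes between the two molecules at that point? By the computed charges, partner A has given up 0.16 e of charge at the transition state, and partner B has taken up 0.16 e of charge at the transition state. On the orbital side, the gap from the HOMO of partner A to the LUMO of partner B at B3LYP-D3(BJ)/def2-SVP, 3.2 eV, is smaller than the gap from the HOMO of partner B to the LUMO of partner A at B3LYP-D3(BJ)/def2-SVP, 7.4 eV.

That leaves the height of the climb, and here we need a convention as well: barriers are counted from the separated molecules; unless something else is named they are given in free energy (low modes after Grimme, 1 M), in the gas phase, at ωB97M-V/def2-TZVP//B3LYP-D3(BJ)/def2-SVP. We can take the electronic part apart, fragment by fragment: the 19.0 kcal/mol of electronic energy to distort partner A, the 9.7 kcal/mol of electronic energy to distort partner B and the electronic interaction energy of -20.1 kcal/mol between them add up to the barrier of 8.6 kcal/mol in electronic energy above the separated molecules at B3LYP-D3(BJ)/def2-SVP in the gas phase. Between the two fragments, the electronic distortion energy of partner A at B3LYP-D3(BJ)/def2-SVP in the gas phase, 19.0 kcal/mol, is larger than that of partner B, 9.7 kcal/mol. Across the whole reaction we obtain a reaction energy in free energy (low modes after Grimme, 1 M) between the separate, relaxed molecules of the two sides at ωB97M-V/def2-TZVP//B3LYP-D3(BJ)/def2-SVP in the gas phase that comes to -31.4 kcal/mol. The quantity we came for goes on the board at the bottom, and it is a 29.3 kcal/mol barrier in free energy (low modes after Grimme, 1 M) above the separated molecules at ωB97M-V/def2-TZVP//B3LYP-D3(BJ)/def2-SVP in the gas phase. Against this value, the blind forecast of 22.0 kcal/mol for the barrier in free energy (low modes after Grimme, 1 M) above the separated molecules at ωB97M-V/def2-TZVP//B3LYP-D3(BJ)/def2-SVP in the gas phase was 7.3 kcal/mol too low.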